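In the nitrone `C/[N+:2]([O-:3])=[CH:4]/c1ccccc1F`, the formally positive N2 carries a methyl group and the formally negative O3, and C4 carries one hydrogen and a benzene ring with a fluorine on the carbon next to the point of attachment. In the partner `C/[CH:8]=[CH:7]/C=O`, C7 carries the formyl group and C8 carries a methyl group. The product is `C[N:2]1[O:3][C@@H:8](C)[C@H:7](C=O)[C@@H:4]1c1ccccc1F`. C4-C7 and O3-C8 are the new bonds, while C4-N2 and C7-C8 each drop to a single bond. The product has a five-membered ring of one nitrogen, one oxygen and three carbons. The step drawn here, read from left to right, is a 1,3-dipolar cycloaddition of a nitrone to an alkene. The saddle point of this path is exo with respect to the formyl group and s-trans at the carbonyl on C7, and the reacting atoms form a ring of five atoms.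

The forecaster reasoned that the aryl group on C4 would have to rotate out of conjugation as C4 pyramidalizes. It expected this to add to the cost of reaching the saddle point. It reasoned that the lost nitrone conjugation would be offset by the electron-poor alkene. The forecaster thought that one carbon-carbon pi bond and the nitrone pi system would give way to two new sigma bonds, and that this exchange should release energy. It expected the new ring and the lost conjugation of the aryl group and the unsaturated aldehyde to temper that release.

The question now is how high the saddle point stands. Unless something else is named, barriers are counted from the separated molecules and given in electronic energy, in the gas phase, at ωB97M-V/def2-TZVP//B3LYP-D3(BJ)/def2-SVP. The calculation gives a 13.0 kcal/mol barrier in electronic energy above the separated molecules at ωB97M-V/def2-TZVP//B3LYP-D3(BJ)/def2-SVP in the gas phase. The blind forecast of 14.0 kcal/mol for the barrier in electronic energy above the separated molecules at ωB97M-V/def2-TZVP//B3LYP-D3(BJ)/def2-SVP in the gas phase turned out 1.0 kcal/mol too high, which counts as a hit.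

The same saddle point carries other numbers in other kinds of energy. Zero-point energy comes first, with a 14.4 kcal/mol barrier in electronic energy with zero-point energy above the separated molecules at ωB97M-V/def2-TZVP//B3LYP-D3(BJ)/def2-SVP in the gas phase. Enthalpy comes next, with a 13.7 kcal/mol barrier in enthalpy above the separated molecules at ωB97M-V/def2-TZVP//B3LYP-D3(BJ)/def2-SVP in the gas phase. The free energy of activation is the free energy of the saddle point minus that of the starting molecules, at a stated temperature and standard state. The harmonic treatment gives a 28.1 kcal/mol barrier in free energy (harmonic, 1 atm) above the separated molecules at ωB97M-V/def2-TZVP//B3LYP-D3(BJ)/def2-SVP in the gas phase. Treating the low modes after Grimme gives a 28.7 kcal/mol barrier in free energy (low modes after Grimme, 1 atm) above the separated molecules at ωB97M-V/def2-TZVP//B3LYP-D3(BJ)/def2-SVP in the gas phase. Under a molar standard state, the harmonic treatment gives a 26.2 kcal/mol barrier in free energy (harmonic, 1 M) above the separated molecules at ωB97M-V/def2-TZVP//B3LYP-D3(BJ)/def2-SVP in the gas phase. The low-mode treatment then gives a 26.8 kcal/mol barrier in free energy (low modes after Grimme, 1 M) above the separated molecules at ωB97M-V/def2-TZVP//B3LYP-D3(BJ)/def2-SVP in the gas phase.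

The level of theory is the other variable here. Keeping the structures of the saddle point and of the minima on both sides as B3LYP-D3(BJ)/def2-SVP gave them, the barrier in electronic energy above the separated molecules in the gas phase is 8.9 kcal/mol at B3LYP-D3(BJ)/def2-SVP, 15.1 kcal/mol at B3LYP-D3(BJ)/def2-TZVP, 12.7 kcal/mol at PBE0-D3(BJ)/def2-TZVP, 16.2 kcal/mol at ωB97X-D/def2-TZVP and 13.0 kcal/mol at ωB97M-V/def2-TZVP. With the functional kept, going from B3LYP-D3(BJ)/def2-SVP to B3LYP-D3(BJ)/def2-TZVP//B3LYP-D3(BJ)/def2-SVP, in electronic energy in the gas phase, raises the barrier, counted from the separated molecules, by 6.2 kcal/mol. With a change of functional as well, going from B3LYP-D3(BJ)/def2-SVP to PBE0-D3(BJ)/def2-TZVP//B3LYP-D3(BJ)/def2-SVP, in electronic energy in the gas phase, raises the barrier, counted from the separated molecules, by 3.8 kcal/mol. Likewise, going from B3LYP-D3(BJ)/def2-SVP to ωB97X-D/def2-TZVP//B3LYP-D3(BJ)/def2-SVP, in electronic energy in the gas phase, raises the barrier, counted from the separated molecules, by 7.3 kcal/mol.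

The last question is where the step leads. The path ends with a -18.2 kcal/mol reaction energy in electronic energy between the minima at the two ends of the path at ωB97M-V/def2-TZVP//B3LYP-D3(BJ)/def2-SVP in the gas phase. The same two minima have a -9.0 kcal/mol reaction energy in electronic energy between the minima at the two ends of the path at B3LYP-D3(BJ)/def2-SVP in the gas phase. The two sides also have a -28.1 kcal/mol reaction energy in electronic energy between the separate, relaxed molecules of the two sides at ωB97M-V/def2-TZVP//B3LYP-D3(BJ)/def2-SVP in the gas phase. The blind forecast of -25.0 kcal/mol for the reaction energy in electronic energy between the separate, relaxed molecules of the two sides at ωB97M-V/def2-TZVP//B3LYP-D3(BJ)/def2-SVP in the gas phase turned out 3.1 kcal/mol too high.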